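`CC(C)[C:5](=O)[C@:1]1(C)[CH:2]=[CH:7][CH:8]=[CH:3]1`

Both reactions start from a five-membered carbon ring with two double bonds. Its atoms are C1, C2, C7, C8 and C3, and C1 carries a methyl group and the carbonyl carbon C5. Both reactions also do one and the same thing: C5 moves from C1 to the adjacent ring atom C2. C5-C2 forms and C5-C1 breaks, while C1-C3 and C7-C8 rise to a double bond and C2-C7 and C8-C3 drop to a single bond.

One group differs, the group on C5: the isopropyl member starts from `CC(C)[C:5](=O)[C:1]1(C)[CH:2]=[CH:7][CH:8]=[CH:3]1`, the trifluoromethyl member from `C[C:1]1([C:5](=O)C(F)(F)F)[CH:2]=[CH:7][CH:8]=[CH:3]1`. That group sits directly on the atom that gains one bond and loses another. What has to be known, then? Does the swap reach the barrier at all? Does it reach the two bonds to C5, and in what way?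

The barrier comes to begin with. Throughout, energies are given in electronic energy at ωB97M-V/def2-TZVP//B3LYP-D3(BJ)/def2-SVP in the gas phase, unless something else is named, and a barrier is counted from the reactant at its lowest located minimum. The calculation finds that going from the trifluoromethyl member to the isopropyl member lowers the barrier in electronic energy above the reactant at its lowest located minimum at ωB97M-V/def2-TZVP//B3LYP-D3(BJ)/def2-SVP in the gas phase by 3.2 kcal/mol, from 24.3 kcal/mol to 21.1 kcal/mol.

The geometry at the saddle point is a separate question. The changed group stands on C5, and C5 is an end of both bonds in question. Take the bond that forms: how long is it in each member? In the optimised structures, C5-C2 at the transition state of the isopropyl member, 1.93 Å, is longer than that bond at the transition state of the trifluoromethyl member, 1.79 Å. And the bond that breaks? C5-C1 at the transition state of the trifluoromethyl member, 1.80 Å, is shorter than that bond at the transition state of the isopropyl member, 1.94 Å. Within one saddle point, how do the two distances stand against each other? C5-C2 at the transition state of the trifluoromethyl member, 1.79 Å, and C5-C1, 1.80 Å, are about the same, and C5-C2 at the transition state of the isopropyl member, 1.93 Å, and C5-C1, 1.94 Å, are about the same.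

Distances alone leave a gap, and bond orders are needed as well. Here by bond order is meant the Wiberg bond order in the IAO basis, at B3LYP-D3(BJ)/def2-SVP. How much of the change has been made by that point? The mean share of their change in bond order that the two forming and breaking bonds have made at the transition state of the trifluoromethyl member, 49%, and that at the transition state of the isopropyl member, 49%, are about the same. How evenly do the two bonds share it? The synchronicity at the transition state of the isopropyl member, 0.87, is smaller than that at the transition state of the trifluoromethyl member, 0.93. Where on the path does the saddle point lie? The transition state is central in both members. And where does the step end? The reaction energy in electronic energy between the separate, relaxed molecules of the two sides at ωB97M-V/def2-TZVP//B3LYP-D3(BJ)/def2-SVP in the gas phase for the trifluoromethyl member, -2.6 kcal/mol, and that for the isopropyl member, -2.0 kcal/mol, are about the same.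

A sceptic also asks what the method behind the geometries says of the barriers. The barrier in electronic energy above the reactant at its lowest located minimum at B3LYP-D3(BJ)/def2-SVP in the gas phase for the isopropyl member, 18.4 kcal/mol, is lower than that for the trifluoromethyl member, 21.4 kcal/mol.

Does the C5-C2 distance at the transition state go along with the barrier here?

In this pair the lower barrier in electronic energy above the reactant at its lowest located minimum at ωB97M-V/def2-TZVP//B3LYP-D3(BJ)/def2-SVP in the gas phase goes with the longer C5-C2 distance at the transition state.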